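Groups first, reading the left side of `C[CH:9]([CH3:5])[S@@:2](C)=[N:3]C(=O)c1ccccc1>>C[CH:9]=[CH2:5].C[S:2][NH:3]C(=O)c1ccccc1`: S2 carries a methyl group, the secondary carbon C9 and a double bond to N3, and its stereochemistry is drawn. N3 bears a benzoyl group, with the carbonyl carbon directly on nitrogen, and no hydrogen. C9 bears one hydrogen and two methyl groups; one of those methyl carbons is C5, and H5 is one of its three hydrogens. As drawn, from left to right, this step is a syn elimination of a sulfilimine over five centres, the nitrogen taking the beta hydrogen, giving an alkene and a sulfenamide. Between the named atoms, H5-C5 breaks and H5-N3 forms, handing H5 from carbon to nitrogen, and C9-S2 breaks, which takes the isopropyl unit off sulfur. C5-C9 rises to a double bond. On the right stand two molecules. In the alkene, C5 is a methylene end and C9 bears one hydrogen and the remaining methyl group. In the sulfenamide, S2 bears its methyl group and a single bond to N3, and N3 now bears the former H5 beside the benzoyl group. Both barriers are electronic energies in the gas phase, counted from the reactant at its lowest located minimum, on geometries from B3LYP-D3(BJ)/def2-SVP. This step's barrier is 34.4 kcal/mol at M06-2X/def2-TZVP and 35.1 kcal/mol at ωB97M-V/def2-TZVP: it moves by +0.7 kcal/mol. The moves of 95 steps computed alike in its class have the median +1.2 kcal/mol; eight of ten moves range from +0.8 kcal/mol to +1.6 kcal/mol: this step lies under the lower end of that span. An estimate for a next step of the class computed alike: its barrier at M06-2X/def2-TZVP and the class's median on top, 0.4 kcal/mol either way, for the barrier at ωB97M-V/def2-TZVP; eight of ten or more of the counted steps bear that out. Left as they are, this step's two barriers are 0.7 kcal/mol apart; the median puts the sum at 35.6 kcal/mol, a distance of 0.5 kcal/mol: outside the allowance. None of the 95 steps counted is this step.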